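`O=C[C:3]([CH:5]=[CH2:1])=[CH2:4].C1CC[C:2](=[S:6])C1>>O=C[C:3]1=[CH:5][CH2:1][C:2]2(CCCC2)[S:6][CH2:4]1`

`C[C:3]([CH:5]=[CH2:1])=[CH2:4].C1CC[C:2](=[S:6])C1>>C[C:3]1=[CH:5][CH2:1][C:2]2(CCCC2)[S:6][CH2:4]1`

As drawn, from left to right, either reaction is a hetero-Diels-Alder reaction of a diene with a thiocarbonyl compound.

In the formyl member and the methyl member alike, the thiocarbonyl partner stays the same: cyclopentanethione, a five-membered carbon ring with a sulfur doubly bonded to one ring carbon. That carbon is C2 and the sulfur is S6. The diene frame also stays the same, a chain of four carbons running from the methylene end C1 through C5 and C3 to the methylene end C4, with its double bonds at C1-C5 and C3-C4. In both members two new bonds form, C1-C2 and C4-S6, and nothing splits off from either molecule. C1-C5 drops to a single bond, C3-C4 drops to a single bond, C2-S6 drops to a single bond, and C5-C3 rises to a double bond. One group differs: the formyl member has a formyl group on C3, and the methyl member has a methyl group there. C3 makes no new bond to the partner. It is bonded directly to C4, which takes the new bond to sulfur, and C1 lies two bonds away from it. Each product is a spiro compound, in which a six-membered ring holding one sulfur shares one carbon with a five-membered carbon ring. The shared carbon is C2, and the ring double bond of the product lies at C5-C3, with the formyl or methyl group on C3.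

Both members' barriers are counted from the separated molecules; which barrier is the lower is said only for gaps over 1.0 kcal/mol; one set of geometries, from B3LYP-D3(BJ)/def2-SVP, serves both kinds of energy, and the harmonic frequencies come from there too; all barriers here come from one level, B3LYP-D3(BJ)/def2-SVP, in the gas phase; the zero-point-corrected energy is the electronic energy plus the zero-point energy of the harmonic vibrations.

In electronic energy one finds a barrier of 6.0 kcal/mol for the formyl member and of 10.2 kcal/mol for the methyl member: the formyl member has the lower barrier, by 4.2 kcal/mol.

In the zero-point-corrected energy the barrier is 7.5 kcal/mol for the formyl member and 11.7 kcal/mol for the methyl member; the gap is 4.2 kcal/mol, and the lower barrier is the formyl member's.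

The formyl member's barrier moves by +1.5 kcal/mol from electronic energy to the zero-point-corrected energy, the methyl member's by +1.5 kcal/mol: taken as the methyl member's barrier less the formyl member's, the gap is +4.2 kcal/mol before the change and after, the same to the tenth.

For the 80 pairs counted in this class, which 107 reactions make up, 1.3 kcal/mol is the median size of a barrier's move and 0.1 kcal/mol that of a gap's; eight of ten gaps move by 0.3 kcal/mol or less; the order that is called in electronic energy, in 57 pairs, stands in the zero-point-corrected energy in 57, is turned round in none and is too close to call in none; this pair is among those counted.

For a further pair of this class, take the gap in electronic energy as the estimate of the gap in the zero-point-corrected energy, usually to within 0.3 kcal/mol; the barriers themselves move at least twice as far: 1.3 kcal/mol in the median against 0.1 kcal/mol; how true the harmonic treatment is lies outside these numbers.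

The gap of this pair moves by 0.0 kcal/mol, which lies within the 0.3 kcal/mol that covers eight cases of ten; the order of the two holds, with the formyl member the lower in electronic energy as in the zero-point-corrected energy.

How often such an estimate holds was counted on some computed cases of the class; for further cases it may hold less often.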